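`COC(=O)C[N+:5](=[CH2:2])[O-:9].Fc1cc(F)cc([C:6]#[N:1])c1`

Look at one thing only: the group on C6, the carbon of the cyano group. In one member it is 3,5-difluorophenyl, in the other 1,3-dioxolan-2-yl, and everything else stays as it was. You have the 3,5-difluorophenyl reaction here: `COC(=O)C[N+:5](=[CH2:2])[O-:9].Fc1cc(F)cc([C:6]#[N:1])c1>>COC(=O)C[N:5]1[CH2:2][N:1]=[C:6](c2cc(F)cc(F)c2)[O:9]1`. In the other member, the cyano partner is `C1COC([C:6]#[N:1])O1`.

Read the drawing with me. In `COC(=O)C[N+:5](=[CH2:2])[O-:9]`, C2 is double-bonded to the positively charged N5, and O9, on N5, carries the negative charge. In `Fc1cc(F)cc([C:6]#[N:1])c1`, C6 is triple-bonded to N1. Now pair the ends: C2-N1 forms, O9-C6 forms, C2-N5 drops to a single bond, and C6-N1 drops to a double bond. The product holds a five-membered ring of N5, C2, N1, C6 and O9.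

Where does the change sit? Directly on C6, an atom that gains a bond, and N1, the atom that gains the other new bond, stands next to it. Three questions lie open for you. What does the swap do to the barrier? Does it show in O9-C6, in C2-N1, or in both? And where does the step end?

Take the energies now. Here the level is ωB97M-V/def2-TZVP//B3LYP-D3(BJ)/def2-SVP in the gas phase, energies are told in electronic energy and a barrier is measured from the separated molecules, save where something else is named. What about the barrier, then? From the 1,3-dioxolan-2-yl member to the 3,5-difluorophenyl member the barrier in electronic energy above the separated molecules at ωB97M-V/def2-TZVP//B3LYP-D3(BJ)/def2-SVP in the gas phase goes up by 1.2 kcal/mol, from 7.7 kcal/mol to 8.9 kcal/mol.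

Next, put the two transition states side by side. By bond order is meant the Wiberg bond order in the IAO basis, by charge the IAO charge, at B3LYP-D3(BJ)/def2-SVP. Start at the atom that carries the change: how long is O9-C6 in each member? O9-C6 at the transition state of the 3,5-difluorophenyl member, 1.93 Å, is longer than that bond at the transition state of the 1,3-dioxolan-2-yl member, 1.86 Å. Then go across the ring to the other new bond: what do you find for C2-N1? C2-N1 at the transition state of the 1,3-dioxolan-2-yl member, 2.11 Å, is longer than that bond at the transition state of the 3,5-difluorophenyl member, 2.06 Å. How do the two bonds stand within one member? O9-C6 and C2-N1 are about equally far along at the transition state of the 3,5-difluorophenyl member. And where on the path do you find these saddle points? The transition state is early in both members.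

Now the charges, again beginning at the carbon with the group. The charge on C6 at the transition state of the 3,5-difluorophenyl member, 0.18 e, is more positive than that at the transition state of the 1,3-dioxolan-2-yl member, 0.15 e. What about C2 and N1, the two ends of the other new bond? The two members are about the same in the charge on C2 and the charge on N1, all at the transition state.

Where does the step end, for each member? The reaction energy in electronic energy between the separate, relaxed molecules of the two sides at ωB97M-V/def2-TZVP//B3LYP-D3(BJ)/def2-SVP in the gas phase for the 1,3-dioxolan-2-yl member, -33.5 kcal/mol, and that for the 3,5-difluorophenyl member, -33.9 kcal/mol, are about the same.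

And the barrier beside the O9-C6 distance at the transition state?

In this pair the lower barrier in electronic energy above the separated molecules at ωB97M-V/def2-TZVP//B3LYP-D3(BJ)/def2-SVP in the gas phase goes with the shorter O9-C6 distance at the transition state.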